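The bonds that have to be made and broken are read from the labels of `C/[C:1](=[CH:3]/[CH:2]=[CH2:5])[CH:4]=[CH2:9]>>C[C:1]1=[CH:4][CH2:9][CH2:5][CH:2]=[CH:3]1`. One bond has to be made, C5-C9, and none is broken outright: every other change lies in the order of a bond already present. The reactant is an open chain of six carbons, running C9, C4, C1, C3, C2, C5, in which the double bonds C4-C9, C3-C1 and C5-C2 alternate with the single bonds C1-C4 and C2-C3. A methyl group stands on C1, at one end of the central double bond. Across C3-C1 the drawn stereochemistry places C2 and C4 cis, so the chain ends C5 and C9 lie on the same side of that bond. Both ends are methylene groups, and they remain methylene groups in the product, now bonded to each other. Joining them turns the chain into a six-membered ring, with the atoms in the ring order C1, C4, C9, C5, C2, C3. The electrons of the triene are redistributed around this ring. C4-C9 drops to a single bond, C5-C2 drops to a single bond, and C3-C1 drops to a single bond. C1-C4 rises to a double bond, and C2-C3 rises to a double bond. Three double bonds in the chain thus become two in the ring, and one new single bond closes it. The product is a methylcyclohexadiene whose two ring double bonds are joined through C3-C1, with the methyl group still on C1. The calculation treats all of this as one step, with one saddle point between the open triene and the ring. How high does that saddle point stand?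

No structure was relaxed in a solvent: each number there rests on single points at the gas-phase geometries and is set against the gas phase; energies are electronic, at B3LYP-D3(BJ)/def2-SVP, the barrier counted from the minimum at the reactant end of the path; 0.5 kcal/mol or less counts as about the same. For this ring closure the calculation finds a barrier of 19.7 kcal/mol in the gas phase. For acetonitrile, the conductor-like model lowers the barrier by 0.1 kcal/mol; SMD lowers it by 0.6 kcal/mol: the first counts as about the same as in the gas phase. For toluene, the conductor-like model lowers the barrier by 0.1 kcal/mol; SMD lowers it by 0.5 kcal/mol: both count as about the same as in the gas phase. In the conductor-like model the barrier comes out about the same in acetonitrile and in toluene: 0.0 kcal/mol apart. By charge is meant the IAO charge. The labelled atoms are C1, C2, C3, C4, C5 and C9, the carbons of the triene chain, and at them C5-C9 forms, C2-C3 and C1-C4 each rise to a double bond, and C5-C2, C3-C1 and C4-C9 each drop to a single bond. Signs aside, the labelled atoms bear about as much charge at the transition state as at the reactant end of the path. Of every 100 steps computed alike whose labelled atoms bear about as much charge, signs aside, at the transition state, acetonitrile in the conductor-like model lowers the barrier in 48, leaves it about the same in 35 and raises it in 17: this step is one of the 35 with about the same barrier; in SMD acetonitrile lowers this step's barrier.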